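`C[CH2:4][OH:5].Fc1c(F)c(F)c([C:7](C(F)F)=[O:2])c(F)c1F>>C[CH:4]=[O:5].Fc1c(F)c(F)c([C@H:7](C(F)F)[OH:2])c(F)c1F`

`C[CH2:4][OH:5].COc1ccccc1[C:7](C(F)F)=[O:2]>>C[CH:4]=[O:5].COc1ccccc1[C@H:7](C(F)F)[OH:2]`

The two reactions drawn here belong to one class: read from left to right, each is an uncatalysed transfer of two hydrogens from an alcohol to a carbonyl group.

In the pentafluorophenyl member and the 2-methoxyphenyl member alike, the alcohol is ethanol, whose C4 carries a methyl group, H4 and O5, with H5 on O5. The partner in each reaction is an aryl ketone: C7 is the carbonyl carbon, doubly bonded to O2, and it carries a difluoromethyl group and a six-membered benzene ring. Two bonds form, H4-C7 and H5-O2, and two bonds break, H4-C4 and O5-H5. H4 passes from C4 to C7, and H5 passes from O5 to O2. C4-O5 rises to a double bond, and C7-O2 drops to a single bond. The one group that differs is the aryl group, which sits directly on C7, an atom that takes up a new bond. In the pentafluorophenyl member, the five ring carbons that are not bonded to C7 each carry a fluorine atom. In the 2-methoxyphenyl member, a methoxy group stands on a ring carbon next to the one bonded to C7, and the other four ring carbons carry hydrogen. No bond of the aryl group forms or breaks as drawn. Each reaction gives acetaldehyde and a secondary alcohol that keeps the aryl group and the difluoromethyl group on C7.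

The kind of energy and the medium stay the same throughout: electronic energy, in the gas phase; the energies at both levels rest on the geometries optimised at B3LYP-D3(BJ)/def2-SVP; for either member a barrier is the height above the separated molecules; at 1.0 kcal/mol or less a gap counts as too close to call. The pentafluorophenyl member comes to a barrier of 21.3 kcal/mol at B3LYP/def2-SVP, the 2-methoxyphenyl member to one of 23.1 kcal/mol; between the two lies a gap of 1.8 kcal/mol, the pentafluorophenyl member being the lower. At B3LYP-D3(BJ)/def2-SVP, the pentafluorophenyl member has a barrier of 15.2 kcal/mol and the 2-methoxyphenyl member one of 15.9 kcal/mol; the gap, 0.7 kcal/mol, is too close to call. The barriers move by -6.1 kcal/mol for the pentafluorophenyl member and by -7.2 kcal/mol for the 2-methoxyphenyl member between B3LYP/def2-SVP and B3LYP-D3(BJ)/def2-SVP; the gap, the 2-methoxyphenyl member's barrier less the pentafluorophenyl member's, goes from +1.8 kcal/mol to +0.7 kcal/mol: a move of 1.1 kcal/mol. For the 251 pairs counted in this class, which 227 reactions make up, the same change of level moves a barrier by 5.2 kcal/mol in the median and a pair's gap by 0.6 kcal/mol, sizes without sign; eight of ten gaps move by 1.2 kcal/mol or less; among the 145 pairs with a called gap at B3LYP/def2-SVP the order is the same at B3LYP-D3(BJ)/def2-SVP for 110, the other way round for none and too close to call for 35; the count takes in this pair too. When a further pair of the class is taken up, the gap at B3LYP/def2-SVP stands for the gap at B3LYP-D3(BJ)/def2-SVP, give or take 1.2 kcal/mol in eight cases of ten; a single barrier is another matter: its median move, 5.2 kcal/mol, is at least twice the gap's, 0.6 kcal/mol; these numbers are on the change of level alone, not on how true either level is. The gap of this pair moves by 1.1 kcal/mol, which lies within the 1.2 kcal/mol that covers eight cases of ten; the pair's order, called at B3LYP/def2-SVP, comes too close to call at B3LYP-D3(BJ)/def2-SVP.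

How often such an estimate holds was counted on some computed cases of the class; for further cases it may hold less often.

B3LYP-D3(BJ)/def2-SVP puts the barriers too low: on the same geometries ωB97M-V/def2-TZVP gives 24.2 kcal/mol for the pentafluorophenyl member and 24.6 kcal/mol for the 2-methoxyphenyl member.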